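`N[C:4](=O)[C:2](O)=[C:7](O)[OH:5]`

Bonds to make and break here: C4-O5 is the one to make, C2-C4 and C7-O5 the two to break, in `N[C:4](=O)[C:2](O)=[C:7](O)[OH:5]>>O[C:7]#[C:2]O.N[C:4](=O)[OH:5]`. The bonds that change in this step: a carbon-oxygen bond forms, a carbon-carbon bond breaks, a carbon-oxygen bond breaks and a carbon-carbon double bond becomes a triple bond; the members of its class, steps that start from one molecule, drawn from a public data set and recomputed here, share this pattern. Membership goes by the changing bonds and by which of them share an atom, not by what else the molecule bears; the largest member has 10 non-hydrogen atoms.

The reactant is one open-chain molecule with three carbons in a row: C4, C2, C7. C4 is the carbonyl carbon of a primary amide group, bearing an amino group and a carbonyl oxygen, and a single bond joins it to C2. C2 bears a hydroxyl group and is double-bonded to C7. C7 bears two hydroxyl groups, and the oxygen of one of them is O5, three bonds along the chain from C4. In this step O5 passes from C7 to C4, C2-C4 breaks, and C7-C2 rises to a triple bond. At the saddle point the reacting atoms C4, C2, C7 and O5 form a ring of four atoms. Two molecules come out: an alkyne with one hydroxyl group on each of C7 and C2, and carbamic acid, in which C4 bears the amino group, the carbonyl oxygen and the O5 hydroxyl group.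

Geometries from B3LYP-D3(BJ)/def2-SVP; on them electronic energies in the gas phase, barriers from the minimum at the reactant end of the path. Between B3LYP/def2-SVP and B3LYP-D3(BJ)/def2-SVP this step's barrier moves by +0.1 kcal/mol: from 95.6 kcal/mol to 95.7 kcal/mol. Eight of ten of the 87 steps of its class computed alike show a move between -0.6 kcal/mol and +0.7 kcal/mol, with a median of +0.1 kcal/mol: this step lies inside that span. A small median move, +0.1 kcal/mol: the allowance is what to mind; what carries over to a next step computed alike is the barrier at B3LYP/def2-SVP plus the class's median, with an allowance of 0.7 kcal/mol, as an estimate of the barrier at B3LYP-D3(BJ)/def2-SVP: in the class itself that held for eight of ten or more of the steps. Left as it stands, this step's 95.6 kcal/mol at B3LYP/def2-SVP lies 0.1 kcal/mol from its barrier at B3LYP-D3(BJ)/def2-SVP; once the median is added the distance is 0.0 kcal/mol (the sum: 95.7 kcal/mol): within the allowance. The 87 steps counted include this step.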